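`CC(=O)c1ccc([C@H:5]2[CH:6]=[C:2](C(F)(F)F)[O:9]2)cc1>>CC(=O)c1ccc(/[CH:5]=[CH:6]/[C:2](C(F)(F)F)=[O:9])cc1`

`C[Si](C)(C)[C@H:5]1[CH:6]=[C:2](C(F)(F)F)[O:9]1>>C[Si](C)(C)/[CH:5]=[CH:6]/[C:2](C(F)(F)F)=[O:9]`

The two reactions shown share their class: either one, taken from left to right as drawn, is a four-electron ring opening of a 2H-oxete.

Both members share one core. Each left-hand side is a four-membered ring with one oxygen in it, and each right-hand side is an open chain. The ring atoms are C5, C6, C2 and O9, in that order around the ring, with the ring double bond between C6 and C2. The trifluoromethyl group sits on C2 in both members, on both sides of the arrow.

The changes are the same in both members. O9-C5 breaks, and the ring is gone. No new pair of atoms becomes bonded. C6-C5 rises to a double bond, drawn trans, O9-C2 rises to a double bond, and C2-C6 drops to a single bond.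

The one group that differs sits on C5, an atom whose bonds change. In the 4-acetylphenyl member, C5 bears a benzene ring. The acetyl group stands away from the atoms whose bonds change, on the benzene ring carbon opposite the one bonded to C5. In the trimethylsilyl member, C5 bears a silicon atom carrying three methyl groups. On the left-hand side, the group stands on a ring carbon bonded to O9. On the right-hand side, it stands on one end of the C6-C5 double bond, and O9 is bonded to C2 alone.

Neither the level nor the medium changes: each number is a reaction energy at B3LYP-D3(BJ)/def2-SVP in the gas phase; neither kind of energy has structures of its own: structures and harmonic frequencies are those of B3LYP-D3(BJ)/def2-SVP; a reaction energy is, for both members, the difference between the reactant and the product, each at its lowest located minimum, left-hand side subtracted from right-hand side; two reaction energies within 1.0 kcal/mol of each other are too close to call; otherwise the more negative one is named as the lower; in the zero-point-corrected energy each molecule's electronic energy is raised by the zero-point energy of its harmonic vibrations.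

The 4-acetylphenyl member has a reaction energy of -32.8 kcal/mol in electronic energy, the trimethylsilyl member one of -27.7 kcal/mol: a difference of 5.1 kcal/mol, and the 4-acetylphenyl member lies lower.

In the zero-point-corrected energy the 4-acetylphenyl member shows a reaction energy of -33.0 kcal/mol, the trimethylsilyl member one of -28.0 kcal/mol; the difference comes to 5.0 kcal/mol, and the lower value belongs to the 4-acetylphenyl member.

The trimethylsilyl member's reaction energy less the 4-acetylphenyl member's equals the energy of an exchange on paper, in which the trimethylsilyl member's reaction runs forwards and the 4-acetylphenyl member's backwards.

The shifts from electronic energy to the zero-point-corrected energy are -0.2 kcal/mol (the 4-acetylphenyl member) and -0.3 kcal/mol (the trimethylsilyl member); the difference was +5.1 kcal/mol and becomes +5.0 kcal/mol: a change of 0.1 kcal/mol.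

From 263 reactions of this class 367 pairs were formed and counted: the median sizes are 0.5 kcal/mol for the shift of a reaction energy and 0.1 kcal/mol for the change of a difference; in eight pairs out of ten the change stays at 0.3 kcal/mol or less; a lower member can be named in electronic energy in 302 pairs: in the zero-point-corrected energy the same member is lower in 297, the other in none, and the call is too close in 5; the pairs counted for the class include this pair.

For one more pair from the class, estimate the difference in the zero-point-corrected energy by the one in electronic energy; eight times out of ten the two lie within 0.3 kcal/mol; of the 302 ranked pairs the ranking survives in 297; one reaction energy alone shifts by 0.5 kcal/mol in the median, at least double the 0.1 kcal/mol of a difference; the 0.3 kcal/mol reflects how the differences scatter, not how accurate the harmonic treatment is.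

In this pair the difference changes by 0.1 kcal/mol, within the rule's 0.3 kcal/mol; in electronic energy as in the zero-point-corrected energy, the lower reaction energy belongs to the 4-acetylphenyl member.

How often such an estimate holds was counted on some computed cases of the class; for further cases it may hold less often.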